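I start with the drawing: `[C@H]1([C@]2(C)[C@H]([C@H]3[C@H](CC2)c2ccc(c(OC[CH:3]=[CH2:9])[c:7]c2CC3)=O)CC1)O>>c12OC[C@@H:3]([c:7]1c1CC[C@H]3[C@@H]4CC[C@@H]([C@@]4(C)CC[C@@H]3c1ccc2=O)O)[CH2:9]`. C7 is a ring carbon drawn as a radical, with no hydrogen on it. Its neighbour in the ring carries an oxygen. That oxygen carries a methylene group, and the methylene group is bonded to C3. C3 is double-bonded to C9, the terminal methylene. The ring that holds C7 also carries a ketone carbonyl, right beside the carbon with the oxygen. So the radical carbon and the alkene sit on one tether.

Now the bonds. One bond forms, C3-C7. Nothing breaks. C9-C3 becomes single. The drawing fixes the site: C7 bonds to the inner alkene carbon, and C9 stays outside the new ring. In the product, C9 is a methylene radical on C3. This is a five-membered ring closure by an aryl radical onto an allyl group.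

I have two questions about the saddle point. How long is the forming bond there? And how much has C9-C3 changed? I take the reactant as my reference and note C9-C3 of length 1.32 Å at the reactant end. The transition state has C3-C7 measuring 2.43 Å at the transition state and C9-C3 at 1.34 Å at the saddle. In the product I find a C3-C7 distance of 1.54 Å in the path's last minimum and C9-C3 at 1.49 Å at the product end.

That covers the geometry, so I turn to energies. Here, values are gas-phase electronic energy, measured from the minimum at the start of the path. The energies and structures come from OrbMol v2, which is a neural network potential. How large is the barrier? I get a 1.6 kcal/mol barrier. And where does the step finish? It comes out with a -26.3 kcal/mol reaction energy between the two end minima. The barrier is that of one starting conformer. The potential aims to copy ωB97M-V/def2-TZVPD.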